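I start with what is drawn. The reaction on the page is `C[S:2]Cc1ccccc1F.[CH3:3][Br:5]>>C[S@@+:2](Cc1ccccc1F)[CH3:3].[Br-:5]`. S2 carries two carbon groups. One is a methyl group. The other is a benzyl group, and its ring has a fluorine on the carbon next to the point of attachment. C3 is a methyl carbon with three hydrogens. Its remaining neighbour is Br5. Both partners on the left are neutral as drawn. On the right S2 holds three carbon groups and a formal positive charge. Br5 stands alone as bromide with a formal negative charge.

The step drawn here, read from left to right, is a bimolecular alkylation of a sulfide by an alkyl halide to a sulfonium salt.

I count the changes. Two bonds change. S2-C3 forms. C3-Br5 breaks.

Now I write down what one would expect from the structures alone. The sulfur lone pair should attack C3 from the back side and displace Br5. The forecaster pictured a single concerted stage with one transition state and no intermediate. It reasoned that charge would build from two neutral partners to a pair of ions. The forecaster argued that sulfur would act as a large soft nucleophile and that the ions would need the medium. It concluded that C3-Br5 would change before S2-C3. The forecaster expected the transition state to sit at the centre of the path. It judged that the barrier would be typical of methyl transfer to a sulfide in a polar medium.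

I set that aside and walk the path. I fix my terms first. The level is B3LYP-D3(BJ)/ma-def2-SVP (with p functions on hydrogen) in a conductor-like polarizable continuum model of acetonitrile and the energies are given in electronic energy, unless something else is named; a barrier is counted from the complex of the two partners; the geometries were optimised in that medium too. Bond orders are Wiberg bond orders in the IAO basis.

Where does the transition state lie? The transition state lies at 47% of the stretch of the path in which the bonds change. I look at S2-C3 and C3-Br5 on that spot. 47% into the stretch of the path in which the bonds change, the electronic energy at B3LYP-D3(BJ)/ma-def2-SVP (with p functions on hydrogen) in a conductor-like polarizable continuum model of acetonitrile stands at 13.0 kcal/mol above the complex of the two partners; S2-C3 is 2.43 Å long (bond order 0.41), C3-Br5 is 2.45 Å long (0.50). The blind forecast that the transition state would be central holds: the two forming and breaking bonds have made 45% of their change in bond order at the transition state, on average: by that measure (under 40% early, over 60% late) it is central; where it lies on the way, in per cent of the stretch, is another measure.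

How high is the climb? The calculation gives a barrier in electronic energy above the complex of the two partners at ωB97M-V/def2-TZVP//B3LYP-D3(BJ)/ma-def2-SVP (with p functions on hydrogen) in a conductor-like polarizable continuum model of acetonitrile that comes to 18.6 kcal/mol. Next to it stands a barrier in electronic energy above the complex of the two partners at B3LYP-D3(BJ)/ma-def2-SVP (with p functions on hydrogen) in a conductor-like polarizable continuum model of acetonitrile that comes to 13.0 kcal/mol. The blind forecast of 20.0 kcal/mol for the barrier in electronic energy above the complex of the two partners at B3LYP-D3(BJ)/ma-def2-SVP (with p functions on hydrogen) in a conductor-like polarizable continuum model of acetonitrile came out 7.0 kcal/mol too high.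

Now the shape of the path: the blind forecast that the path would run in one stage holds: along the path the bonds change in one stage. As for the sequence of the two bonds, the forecast that C3-Br5 would change before S2-C3 along the path has the numbers leaning in its favour: the bond orders at the transition state put C3-Br5 ahead, though not by enough on every measure for a firm call.

I commit to one more look. Then S2-C3 and C3-Br5 once again. 96% into the stretch of the path in which the bonds change, the electronic energy at B3LYP-D3(BJ)/ma-def2-SVP (with p functions on hydrogen) in a conductor-like polarizable continuum model of acetonitrile stands at 2.7 kcal/mol below the complex of the two partners; S2-C3 is 1.92 Å long (bond order 0.91), C3-Br5 is 2.91 Å long (0.07). The point at 96% of that stretch is not the path's end: its energy stands 6.3 kcal/mol above the minimum at the product end of the path. The calculation assigns the step a -9.0 kcal/mol reaction energy in electronic energy between the minima at the two ends of the path at B3LYP-D3(BJ)/ma-def2-SVP (with p functions on hydrogen) in a conductor-like polarizable continuum model of acetonitrile.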